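The forecaster saw the two drawn structures, the bonds that change, and the method; it saw no energy, no length and no bond order. The reactant `O[C@@H:2]1C[N:4]=[CH:9][O:1][CH2:5]1` is a six-membered ring in which O1 joins C5 to C9 and C9 is doubly bonded to N4. C2 carries a hydroxyl group and H2, and it is bonded to C5. The product `[CH3:5][C@@:2]1(O)C[N:4]1[CH:9]=[O:1]` is a three-membered ring that holds C2 and N4. C5 has become a methyl group on C2, and C9 with O1 is now a formyl group on N4. Read as bond changes, C5-O1 breaks, C2-H2 breaks, C5-H2 forms and C2-N4 forms.

The forecaster reasoned that a hydrogen shift, a ring opening and a ring closure in the same step would leave no easy route. It thought that the hydroxyl group would steady positive character on C2 as the hydrogen departs, and that the growing carbonyl group would take up the electrons of the breaking carbon-oxygen bond. The forecaster judged the geometry awkward all the same, and it therefore expected a very high barrier. The small ring of the product should make the step energy-consuming, the forecaster argued, so the transition state was expected to be late. Ring closure was expected to wait for the hydrogen shift and the carbon-oxygen cleavage, so the new carbon-nitrogen contact should still be long at the saddle point. The migrating hydrogen was expected to sit roughly midway between its two carbons, and it should lean toward the receiving one.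

The geometry comes before the energy. In the optimised saddle point the reacting atoms form a ring of six atoms, and the migrating hydrogen is found with C5-H2 measuring 1.43 Å at the transition state and C2-H2 measuring 1.33 Å. The guess that the hydrogen would lean toward the receiving carbon does not hold: it lies closer to C2 than to C5. The forecast of 1.35 Å for C5-H2 was 0.08 Å too short, which counts as a hit. The ring-closing contact appears as C2-N4 measuring 2.27 Å, beside C5-O1 measuring 2.35 Å. On that contact, the forecast of 1.95 Å for C2-N4 was 0.32 Å too short.

The motion at this point is described by a single imaginary frequency of 1203i cm-1, and of the stretching of the four forming and breaking bonds in the imaginary mode, C5-H2 makes up 59%. For the sequence of events, the path runs in two stages through a single transition state, with no minimum between them; along the path C2-H2 and C5-H2 change together, and along the path C2-N4 lags behind C5-O1.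

For the energies, what follows is electronic energy at M06-2X/def2-TZVP on geometries from B3LYP-D3(BJ)/def2-SVP in the gas phase wherever nothing else is named, with each barrier counted from the minimum at the reactant end of the path. The climb from the six-membered ring to the saddle point comes out as a 73.2 kcal/mol barrier in electronic energy above the minimum at the reactant end of the path at M06-2X/def2-TZVP//B3LYP-D3(BJ)/def2-SVP in the gas phase. The blind forecast of 85.0 kcal/mol for the barrier in electronic energy above the minimum at the reactant end of the path at M06-2X/def2-TZVP//B3LYP-D3(BJ)/def2-SVP in the gas phase was 11.8 kcal/mol too high. The far side of the path is reached with a reaction energy of 7.9 kcal/mol in electronic energy between the minima at the two ends of the path at M06-2X/def2-TZVP//B3LYP-D3(BJ)/def2-SVP in the gas phase.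

What remains is the place of the saddle point between the two minima. Here bond orders are Wiberg bond orders in the IAO basis and charges are IAO charges, at B3LYP-D3(BJ)/def2-SVP. By this count, C5-O1 has covered 82% of the way to its product bond order at the transition state, whereas C2-N4 has covered 10% of the way to its product bond order. The two bonds to H2 lie between these values: C2-H2 has covered 50% of the way to its product bond order, and C5-H2 has covered 42% of the way to its product bond order. Over all of them, the four forming and breaking bonds have made 46% of their change in bond order on average. As to position, the blind forecast that the transition state would be late does not hold: the transition state is central.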